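The bonds to be made in `C[C:5](C)=[N+:6]=[N-:7].C/[CH:9]=[CH:2]/CO>>C[C:5]1(C)[N:6]=[N:7][C@@H:2](CO)[C@@H:9]1C` are C5-C9 and N7-C2, and the bonds that lose order are C5-N6 and C9-C2. The step drawn here, read from left to right, is a 1,3-dipolar cycloaddition of a diazo compound to an alkene.

The diazo compound `C[C:5](C)=[N+:6]=[N-:7]` is an open chain of C5, N6 and N7. C5 has no hydrogen; it carries two methyl groups and a double bond to N6. N6 bears the formal positive charge, and N7, the terminal atom, bears the formal negative charge. The alkene `C/[CH:9]=[CH:2]/CO` has its double bond between C9 and C2, and each of these two carbons carries one hydrogen. C9 also bears a methyl group, and C2 bears a hydroxymethyl group. The drawing places these two groups trans across the double bond. The hydroxyl oxygen stands one carbon away from C2, and no bond to it changes.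

The diazo carbon C5 joins the methyl-bearing C9, so C5-C9 forms. The terminal nitrogen N7 joins the hydroxymethyl-bearing C2, so N7-C2 forms in the same step. C5-N6 drops to a single bond, and C9-C2 drops to a single bond. No bond is broken. The product `C[C@H:9]1[C@H:2](CO)[N:7]=[N:6][C:5]1(C)C` has a new five-membered ring of C5, N6, N7, C2 and C9, and the two ring nitrogens are joined by a double bond. It carries no formal charges. C5 keeps its two methyl groups and is now bonded to N6 and C9, while C2 and C9 are new stereocentres.

Barriers from the separated molecules, in electronic energy, in the gas phase, on geometries optimised at B3LYP-D3(BJ)/def2-SVP. The barrier of this step: 9.8 kcal/mol at B3LYP-D3(BJ)/def2-SVP; 12.4 kcal/mol at B3LYP-D3(BJ)/def2-TZVP; the move, +2.6 kcal/mol. Its class, 633 steps computed alike, has a median of +2.9 kcal/mol for that change, with eight of ten from +2.1 kcal/mol to +4.3 kcal/mol: this step lies inside that span. Add the class's median to a barrier at B3LYP-D3(BJ)/def2-SVP: in eight of ten or more of these steps the sum lay within 1.4 kcal/mol of the barrier at B3LYP-D3(BJ)/def2-TZVP; on a next step of the class allow for as much. Held against this step: the sum, 12.7 kcal/mol, lies 0.3 kcal/mol from the barrier at B3LYP-D3(BJ)/def2-TZVP, 12.4 kcal/mol: inside the allowance.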